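Let us start with what the forecaster has in front of it, and what it lacks. It has the two drawn molecules, the list of bonds that change, and the question. It has no geometry, no energy, no number from any calculation. We put the same drawing on the board: `C[CH3:3].[H]/N=[CH:4]\[NH:6]N(C)C>>CN(C)[NH2:6].[H]/N=[CH:4]\[CH2:3]C`. To fix names, partner A is `C[CH3:3]`, which bears C3 and H3, and partner B is `[H]/N=[CH:4]\[NH:6]N(C)C`, which bears C4 and N6. Reading the drawing, C3-C4 forms and N6-H3 forms, while C3-H3 breaks and C4-N6 breaks. The four reacting atoms close a ring of four atoms at the transition state.

Now the reasoning, as we retell it. The forecaster reasoned that the carbon-hydrogen bond to be broken belongs to a plain alkane and should be strong and nonpolar. It thought the receiving nitrogen would be only weakly basic, since that nitrogen's lone pair was thought to be shared with the neighbouring imine. The forecaster judged that the carbon-nitrogen bond would be weakened somewhat by the second nitrogen on the leaving group. A ring of four atoms was expected to give poor orbital overlap, so the forecaster expected a very large barrier above the weakly bound complex. The forecaster argued that the bonds made should be roughly as strong as the bonds lost. From near-balanced energetics and bond changes expected to run evenly, it concluded that the transition state should lie about midway. The carbon-nitrogen bond should then be stretched well past its resting length, and the new bond from nitrogen to hydrogen should be partly made.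

We turn to the optimised saddle point and go round the ring. We begin at the hydrogen in flight. It leaves C3, where we have C3-H3 measuring 1.10 Å at the reactant end of the path, and the saddle point shows C3-H3 measuring 1.66 Å at the transition state. On the nitrogen side, the same structure has N6-H3 measuring 1.13 Å. The forecast of 1.32 Å for N6-H3 was 0.19 Å too long. Next we look at the bond that holds the hydrazino group on the amidine carbon. It starts with C4-N6 measuring 1.39 Å at the reactant end of the path, and at the top of the path we find C4-N6 measuring 1.60 Å at the transition state. On this length, the forecast of 1.95 Å for C4-N6 was 0.35 Å too long. The remaining side of the ring is the new carbon-carbon contact, with C3-C4 measuring 2.18 Å.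

Lengths are one way to ask how far each bond has come; bond orders are another. A word on terms: by bond order is meant the Wiberg bond order in the IAO basis, by charge the IAO charge, at B3LYP-D3(BJ)/def2-SVP. For the two bonds to hydrogen, C3-H3 stands at 79% of its change in bond order at the transition state, and N6-H3 stands at 66% of its change in bond order. For the two bonds at C4, C3-C4 stands at 37% of its change in bond order, and C4-N6 stands at 34% of its change in bond order. The bond changes thus run less evenly than the forecaster expected, with the bonds to hydrogen ahead of those at C4. Over the whole ring, on average the four forming and breaking bonds stand at 54% of their change in bond order. As to where the saddle point sits on the path, the blind forecast that the transition state would be central holds: the transition state is central.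

What moves at the saddle point itself? The structure has a single imaginary frequency of 1209i cm-1. Within that mode, C3-H3 makes up 71% of the stretching of the four forming and breaking bonds in the imaginary mode, and N6-H3 makes up 27% of the stretching of the four forming and breaking bonds in the imaginary mode.

That leaves the height of the climb. Our convention: unless something else is named, an energy here is an electronic energy at ωB97M-V/def2-TZVP on geometries from B3LYP-D3(BJ)/def2-SVP in the gas phase, and a barrier is counted from the complex of the two partners. We can ask what each molecule pays to reach its shape in the ring, and the electronic distortion energy of partner A at B3LYP-D3(BJ)/def2-SVP in the gas phase, 61.5 kcal/mol, is larger than that of partner B, 23.4 kcal/mol. Between the two bent fragments the analysis leaves an electronic interaction energy of 0.6 kcal/mol between the two distorted partners at the transition state at B3LYP-D3(BJ)/def2-SVP in the gas phase. For the climb as a whole we arrive at a barrier of 91.6 kcal/mol in electronic energy above the complex of the two partners at ωB97M-V/def2-TZVP//B3LYP-D3(BJ)/def2-SVP in the gas phase. The blind forecast of 70.0 kcal/mol for the barrier in electronic energy above the complex of the two partners at ωB97M-V/def2-TZVP//B3LYP-D3(BJ)/def2-SVP in the gas phase was 21.6 kcal/mol too low.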